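The diene `CC(=O)O/[CH:2]=[CH:6]\[CH:3]=[CH2:8]` carries its acetoxy group on C2, one terminus of the diene, while the other terminus, C8, is an unsubstituted methylene end. In the partner `O=C1OC[CH:4]=[CH:1]1`, a five-membered lactone, the double bond joins C1 and C4. C1 stands next to the carbonyl carbon, and C4 stands next to the ring methylene that carries the ring oxygen. The two ends of the diene can therefore meet the two ends of this double bond in two ways. The ortho pairing joins C8 to C4 and C2 to C1, as in `CC(=O)O/[CH:2]=[CH:6]\[CH:3]=[CH2:8].O=C1OC[CH:4]=[CH:1]1>>CC(=O)O[C@H:2]1[CH:6]=[CH:3][CH2:8][C@@H:4]2COC(=O)[C@H:1]12`. The meta pairing joins C8 to C1 and C2 to C4, as in `CC(=O)O/[CH:2]=[CH:6]\[CH:3]=[CH2:8].O=C1OC[CH:4]=[CH:1]1>>CC(=O)O[C@H:2]1[CH:6]=[CH:3][CH2:8][C@H:1]2C(=O)OC[C@@H:4]12`. Either way two bonds form and a six-membered ring closes. C3-C6 gains double-bond character, and C8-C3, C6-C2 and C1-C4 each drop to a single bond. Each pairing also goes by two names, endo and exo, so there are four paths. The ortho pairing gives `CC(=O)O[C@H]1C=CC[C@@H]2COC(=O)[C@@H]21` by the endo path and `CC(=O)O[C@@H]1C=CC[C@@H]2COC(=O)[C@@H]21` by the exo path. The meta pairing gives `CC(=O)O[C@H]1C=CC[C@H]2C(=O)OC[C@@H]12` by the exo path and `CC(=O)O[C@@H]1C=CC[C@H]2C(=O)OC[C@@H]12` by the endo path. What distances do the new bonds show at each transition state? How high is each barrier, and can the paths be told apart?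

For the ortho pairing, the forming bonds measure 2.14 Å for C8-C4 and 2.32 Å for C2-C1 at the transition state of the endo ortho path, and 2.04 Å for C8-C4 and 2.43 Å for C2-C1 at the transition state of the exo ortho path. For the meta pairing, they measure 2.26 Å for C8-C1 and 2.21 Å for C2-C4 at the transition state of the exo meta path, and 2.29 Å for C8-C1 and 2.17 Å for C2-C4 at the transition state of the endo meta path. A note on conventions: the bond orders are of Wiberg's kind, in the IAO basis and the charges are IAO charges, at B3LYP-D3(BJ)/def2-SVP. As for position along the path, the transition state is early in all four paths.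

Now the barriers: barriers are counted from the separated molecules; unless something else is named they are given in electronic energy, in the gas phase, at ωB97M-V/def2-TZVP//B3LYP-D3(BJ)/def2-SVP. The calculation assigns a 22.9 kcal/mol barrier in electronic energy above the separated molecules at ωB97M-V/def2-TZVP//B3LYP-D3(BJ)/def2-SVP in the gas phase on the endo ortho path. Its exo counterpart has a 22.7 kcal/mol barrier in electronic energy above the separated molecules at ωB97M-V/def2-TZVP//B3LYP-D3(BJ)/def2-SVP in the gas phase on the exo ortho path. Turning to the meta pairing, the exo structure has a 23.6 kcal/mol barrier in electronic energy above the separated molecules at ωB97M-V/def2-TZVP//B3LYP-D3(BJ)/def2-SVP in the gas phase on the exo meta path. Its endo counterpart shows a 22.2 kcal/mol barrier in electronic energy above the separated molecules at ωB97M-V/def2-TZVP//B3LYP-D3(BJ)/def2-SVP in the gas phase on the endo meta path.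

Set the two pairings side by side. The barrier in electronic energy above the separated molecules at ωB97M-V/def2-TZVP//B3LYP-D3(BJ)/def2-SVP in the gas phase of the exo ortho path and that of the endo meta path lie 0.5 kcal/mol apart, which counts as about the same. The endo meta path and the exo ortho path lie too close to name a winner. Within the ortho pairing, the barrier in electronic energy above the separated molecules at ωB97M-V/def2-TZVP//B3LYP-D3(BJ)/def2-SVP in the gas phase on the exo ortho path, 22.7 kcal/mol, and that on the endo ortho path, 22.9 kcal/mol, are about the same. Within the meta pairing, the barrier in electronic energy above the separated molecules at ωB97M-V/def2-TZVP//B3LYP-D3(BJ)/def2-SVP in the gas phase on the exo meta path, 23.6 kcal/mol, is higher than that on the endo meta path, 22.2 kcal/mol. The calculation finds a range of 1.4 kcal/mol between the lowest and the highest value of the barrier in electronic energy above the separated molecules at ωB97M-V/def2-TZVP//B3LYP-D3(BJ)/def2-SVP in the gas phase in the series.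

What separates the four transition states in their geometry? On the ortho side, at the transition state of the exo ortho path, C8-C4 is further along than C2-C1. Among the endo distances, C8-C4 at the transition state of the endo ortho path, 2.14 Å, is shorter than C2-C1, 2.32 Å. On the meta side, C2-C4 at the transition state of the exo meta path, 2.21 Å, is shorter than C8-C1, 2.26 Å, while C2-C4 and C8-C1 are about equally far along at the transition state of the exo meta path. Among the endo distances of this pairing, C2-C4 at the transition state of the endo meta path, 2.17 Å, is shorter than C8-C1, 2.29 Å.

And the charge on C2, the carbon bearing the acetoxy group? The ortho paths show a charge of 0.08 e on C2 at the transition state of the endo ortho path and a charge of 0.10 e on C2 at the transition state of the exo ortho path. The meta paths show a charge of 0.06 e on C2 at the transition state of the exo meta path and a charge of 0.06 e on C2 at the transition state of the endo meta path.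

Now the reaction energies. In rising order of the reaction energy in electronic energy between the separate, relaxed molecules of the two sides at ωB97M-V/def2-TZVP//B3LYP-D3(BJ)/def2-SVP in the gas phase: the exo meta path, -43.5 kcal/mol, and the endo meta path, -43.3 kcal/mol, and the endo ortho path, -43.1 kcal/mol, about the same; the exo ortho path, -41.7 kcal/mol.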